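The ring in which the bonds change has five atoms, and it stands closed on the product side of `CC(=O)[C:8]#[N+:4][O-:6].COC[C:9]#[N:2]>>COC[c:9]1[o:6][n:4][c:8](C(C)=O)[n:2]1`. The step drawn here, read from left to right, is a 1,3-dipolar cycloaddition of a nitrile oxide to a cyano group. On the left are two separate molecules. The first is the nitrile oxide, whose reacting chain runs from C8 through N4 to O6. C8 is triply bonded to N4, N4 carries a formal positive charge, and O6, singly bonded to N4, carries a formal negative charge. The acetyl group stands on C8, the carbon end of this chain. The second molecule is methoxyacetonitrile, whose cyano group consists of C9 triply bonded to N2. The methoxymethyl group stands on C9. On the right is a single neutral molecule, an oxadiazole, and its ring runs C9, O6, N4, C8, N2 and back to C9. Two bonds are new on the product side. C8-N2 forms between the carbon end of the nitrile oxide and the nitrogen of the cyano group. O6-C9 forms between the oxygen of the nitrile oxide and the carbon of the cyano group, and this closes the ring. As drawn, no bond breaks. C8-N4 and N2-C9 are triple bonds on the left and double bonds in the ring. The formal charges on N4 and O6 are gone on the right. Both reaction energies are differences between the separate, relaxed molecules of the two sides, product side less reactant side; throughout this class two molecules become one; geometries, harmonic frequencies and energies are all computed at B3LYP-D3(BJ)/def2-SVP in the gas phase; each species counts as an ideal gas at 1 atm, 298.15 K. This step's reaction energy is -54.0 kcal/mol in electronic energy and -36.7 kcal/mol in free energy: a correction of +17.3 kcal/mol. +14.5 kcal/mol is the entropy term by itself: two freely moving molecules have become one, which trades translation and rotation for vibration; zero-point energy and thermal enthalpy make up the other +2.8 kcal/mol of the correction. For the 22,021 computed steps of whatever class in which two molecules become one, the largest with 28 non-hydrogen atoms, the median correction is +18.1 kcal/mol, four in five from +16.1 kcal/mol to +19.7 kcal/mol; for a step whose class is not counted, that gives: electronic reaction energy plus 18.1 kcal/mol, margin 2.0 kcal/mol. That count is mostly of cycloadditions, though, and a whole class of any kind can lie outside its margin, often at about 15 kcal/mol. For the 66 steps counted in this class alone the correction has a median of +17.4 kcal/mol and spans +16.2 kcal/mol to +18.4 kcal/mol in four cases of five; this step lies inside that range. The class's rule gives a further step's reaction energy in free energy as its electronic reaction energy plus 17.4 kcal/mol, give or take 1.2 kcal/mol (how far that range reaches from its median); a margin here is on the correction alone, not on the reaction energy's own accuracy. For this step the coarser estimate is -35.9 kcal/mol, the computed value -36.7 kcal/mol: 0.8 kcal/mol away, inside the coarser rule's margin of 2.0 kcal/mol. With the class known, -54.0 kcal/mol plus 17.4 kcal/mol comes to -36.6 kcal/mol, which leaves 0.1 kcal/mol to the computed -36.7 kcal/mol, inside the class's margin of 1.2 kcal/mol; the nearer estimate is the class's.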